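On seeing `CCC(C)(N)O` beside `C#C`, the forecaster thought of the energy that should be released when a triple bond becomes a double bond. It reasoned that this release should outweigh the cost of making an alkene out of a saturated carbon-carbon unit. The forecaster concluded that the transition state would be early.

What do the drawn structures say? The labelled reaction is `CC(N)(O)[CH2:2][CH3:9].[CH:3]#[CH:8]>>CC(N)(O)[CH:2]=[CH2:9].[CH2:3]=[CH2:8]`. H2 sits on C2 and H9 on C9 in the reactant; in the products both hydrogens sit on ethene. C8-H2 and C3-H9 form, while C2-H2 and H9-C9 break. C2-C9 rises to a double bond, and C8-C3 drops to a double bond. The reacting atoms form a ring of six atoms at the saddle point.

How high did the forecaster place the barrier? It reasoned that stretching two strong bonds to hydrogen and bending acetylene out of line should be costly. The forecaster thought that the substituted carbon next to C2 would weaken C2-H2 slightly and would stabilise the developing double bond. It expected contact of the polar groups with acetylene to take a further bit off the barrier.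

What of the two new bonds? The forecaster expected them to be longer than the breaking ones. It reasoned that H2 should leave the weaker position, so that C8-H2 would be the shorter of the two new bonds. C3-H9 was expected to be the longer one, since to the forecaster its hydrogen came from the stronger primary position.

The RGD1 data set gives the saddle point and the energies: electronic energies at B3LYP-D3/TZVP in the gas phase, each side as the set optimised it, each molecule on its own. Ours, on the set's geometries, are the bond orders (Wiberg, IAO basis) and the IAO charges, at B3LYP-D3(BJ)/def2-SVP. The set assigned the saddle point to this reaction with a trained classifier, and it reports no path followed from it at a DFT level.

How long are the new bonds at the saddle point? The optimised structure has C8-H2 at 1.41 Å at the transition state. On this contact, the forecast of 1.46 Å for C8-H2 was 0.05 Å too long, which counts as a hit. Its neighbour in the ring is C3-H9 at 1.42 Å. The forecast of 1.57 Å for C3-H9 was 0.15 Å too long, which counts as a hit. Side by side, C8-H2 at the transition state, 1.41 Å, and C3-H9, 1.42 Å, are about the same.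

And the bonds that break? Here C2-H2 at the transition state, 1.33 Å, and H9-C9, 1.32 Å, are about the same. Between the two kinds of bond, C3-H9 at the transition state, 1.42 Å, is longer than C2-H2, 1.33 Å.

How far has each bond come? On the forming pair: C8-H2 stands at 45% of its change in bond order at the transition state, and C3-H9 stands at 43% of its change in bond order. On the breaking pair: C2-H2 stands at 47% of its change in bond order, and H9-C9 stands at 45% of its change in bond order. The carbon frame shows C2-C9 with a bond order of 1.29 and C8-C3 with a bond order of 2.37. Over the ring, the four forming and breaking bonds have made 45% of their change in bond order on average, and the bond orders yield a synchronicity of 0.99 at the transition state. As to where the saddle point lies, the blind forecast that the transition state would be early does not hold: this is a central transition state.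

How do the energies come out? The calculation finds a -12.5 kcal/mol reaction energy. For the way back there is a reverse barrier above the separate products that comes to 54.2 kcal/mol. In the forward direction the computed climb is a barrier of 41.7 kcal/mol above the separate reactants. Regarding that height, the blind forecast of 43.0 kcal/mol for the barrier was 1.3 kcal/mol too high, which counts as a hit.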